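Take the drawing and read off the groups around the reacting atoms: `Br[C:1]#[N+:7][O-:6].O=C1C=CC(=O)[CH:2]=[C:4]1Cl>>O=C1C=CC(=O)[C@H:2]2[O:6][N:7]=[C:1](Br)[C@@:4]12Cl`. As drawn, from left to right, this step is a 1,3-dipolar cycloaddition of a nitrile oxide to an alkene. What sits on the nitrile oxide? Its carbon, C1, carries a bromine atom and is joined to N7, and N7 carries O6; as drawn, N7 has a formal plus charge and O6 a formal minus charge. The other molecule, as you can see, is a six-membered ring with two carbonyl groups, a chlorobenzoquinone. Which of its two ring alkenes reacts? The labels tell you: the one between C2 and C4. C4 bears the chlorine atom, C2 bears a hydrogen atom, and each of them stands right next to a carbonyl carbon, a different one in each case. The other ring alkene, with a hydrogen atom on each of its carbons, carries no label and is still there on the right of the arrow. Now trace the labels across. What forms? Two bonds. C1-C4 forms, joining the carbon of the nitrile oxide to the carbon with the chlorine atom. O6-C2 forms, joining the oxygen to the carbon with the hydrogen atom. C4-C2 drops to a single bond, and C1-N7 drops from a triple to a double bond. What do you have on the right, then? A new five-membered ring of C1, N7, O6, C2 and C4, fused to the six-membered ring, with the formal charges gone. C1 now bears bromine and C4, C4 bears chlorine and C1, and C2 bears hydrogen and O6. Gas phase, electronic energies, barriers from the separated molecules; the geometries come from B3LYP-D3(BJ)/def2-SVP. -4.0 kcal/mol: by so much this step's barrier moves from M06-2X/def2-TZVP, 14.0 kcal/mol, to ωB97M-V/def2-TZVP, 10.0 kcal/mol. In its class, 1,453 steps computed alike, the same change comes to -3.1 kcal/mol in the median and to between -3.7 kcal/mol and -2.2 kcal/mol in eight of ten: this step lies under the lower end of that span. Add the class's median to a barrier at M06-2X/def2-TZVP: in eight of ten or more of these steps the sum lay within 0.9 kcal/mol of the barrier at ωB97M-V/def2-TZVP; on a next step of the class allow for as much. This step's own sum, 10.9 kcal/mol, misses its barrier at ωB97M-V/def2-TZVP by 0.9 kcal/mol: within the allowance.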